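Look at the two molecules before anything else. The diene `N#C[C:1]([CH:8]=[CH2:6])=[CH2:7]` carries a cyano group on C1, an inner carbon, while its ends C6 and C7 are plain methylene carbons. The alkene `C/[CH:4]=[CH:3]/C#N` has a cyano group on C3 and a methyl group on C4. What must happen to reach `C[C@H:4]1[CH2:7][C:1](C#N)=[CH:8][CH2:6][C@@H:3]1C#N`? C6-C3 forms and C7-C4 forms. C8-C1 rises to a double bond. C6-C8, C1-C7 and C3-C4 each drop to a single bond. At the saddle point the reacting atoms form a ring of six, in the exo shape.

How high would you put the climb from the drawings alone? The forecaster reasoned that both partners are made electron-poor by their cyano groups, so that neither should donate well to the other. It thought that the methyl group on C4 should push the climb up further. For the reaction energy, the forecaster argued that trading two pi bonds for two sigma bonds should release much energy. It expected the gain to be trimmed by the conjugation lost at C3 and by the methyl and cyano neighbours on the new ring.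

Now you need a convention: the level is ωB97M-V/def2-TZVP//B3LYP-D3(BJ)/def2-SVP in the gas phase and the energies are given in electronic energy, unless something else is named; a barrier is counted from the separated molecules. For this saddle point the calculation gives a barrier of 19.9 kcal/mol in electronic energy above the separated molecules at ωB97M-V/def2-TZVP//B3LYP-D3(BJ)/def2-SVP in the gas phase. The blind forecast of 23.0 kcal/mol for the barrier in electronic energy above the separated molecules at ωB97M-V/def2-TZVP//B3LYP-D3(BJ)/def2-SVP in the gas phase was 3.1 kcal/mol too high. Across the whole step you find a reaction energy in electronic energy between the separate, relaxed molecules of the two sides at ωB97M-V/def2-TZVP//B3LYP-D3(BJ)/def2-SVP in the gas phase that comes to -46.8 kcal/mol. On that quantity, the blind forecast of -36.0 kcal/mol for the reaction energy in electronic energy between the separate, relaxed molecules of the two sides at ωB97M-V/def2-TZVP//B3LYP-D3(BJ)/def2-SVP in the gas phase was 10.8 kcal/mol too high.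

Is that the only value you can quote for the same saddle point? Keep the geometries and change the level: the barrier in electronic energy above the separated molecules in the gas phase, always with the saddle point and the minima on both sides as optimised at B3LYP-D3(BJ)/def2-SVP, comes to 13.1 kcal/mol at B3LYP-D3(BJ)/def2-SVP, 11.2 kcal/mol at PBE0-D3(BJ)/def2-SVP, 20.2 kcal/mol at ωB97X-D/def2-TZVP and 19.9 kcal/mol at ωB97M-V/def2-TZVP. Taken one at a time, set against B3LYP-D3(BJ)/def2-SVP, PBE0-D3(BJ)/def2-SVP//B3LYP-D3(BJ)/def2-SVP lowers the barrier, counted from the separated molecules, by 1.9 kcal/mol, both in electronic energy in the gas phase. In turn, set against B3LYP-D3(BJ)/def2-SVP, ωB97X-D/def2-TZVP//B3LYP-D3(BJ)/def2-SVP raises the barrier, counted from the separated molecules, by 7.1 kcal/mol, both in electronic energy in the gas phase. What does a surrounding medium do? With toluene, going from the gas phase to a conductor-like polarizable continuum model of toluene at B3LYP-D3(BJ)/def2-SVP, in electronic energy, moves the barrier, counted from the separated molecules, by 0.1 kcal/mol, which counts as about the same. With acetonitrile, going from the gas phase to a conductor-like polarizable continuum model of acetonitrile at B3LYP-D3(BJ)/def2-SVP, in electronic energy, moves the barrier, counted from the separated molecules, by 0.2 kcal/mol, which counts as about the same.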